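`C[C:6]1(C)[CH:7]=[CH:8][CH:1]=[C:9](C2OCCO2)[S:5]1`

Two methyl groups sit on C6, and C9 carries a five-membered ring with two oxygen atoms, joined through the carbon between those oxygens; S5 stands between C6 and C9 in the reactant of `C[C:6]1(C)[CH:7]=[CH:8][CH:1]=[C:9](C2OCCO2)[S:5]1>>C[C:6](C)=[CH:7]/[CH:8]=[CH:1]\[C:9](C1OCCO1)=[S:5]`.

As drawn, from left to right, this step is a six-electron ring opening of a 2H-thiopyran, in which the bond from sulfur to the saturated ring carbon breaks, to an open-chain thiocarbonyl compound with a cis middle double bond.

What is the molecule on the left? It is a six-membered ring of one sulfur atom and five carbon atoms, running S5, C6, C7, C8, C1, C9 and back to S5. Its two double bonds are C7-C8 and C1-C9. C6 bears no hydrogen, while C7, C8 and C1 each carry one.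

What is the molecule on the right? It has lost that ring: a chain runs from C6 through C7, C8 and C1 to C9, and S5 is a terminal atom, bonded to C9 alone.

Which bonds change? S5-C6 breaks, and no pair of atoms that was apart on the left is bonded on the right. S5-C9 rises to a double bond. C6-C7 rises to a double bond, and C8-C1 does as well. C7-C8 and C1-C9 each drop to a single bond.

A reaction energy is the difference between the reactant and the product, each at its lowest located minimum; all energies are electronic energies in the gas phase; one set of geometries, optimised at B3LYP-D3(BJ)/def2-SVP, serves both levels. From B3LYP/def2-SVP to B3LYP-D3(BJ)/def2-SVP this step's reaction energy goes from 10.2 kcal/mol to 14.1 kcal/mol: a shift of +3.9 kcal/mol. Over 290 counted steps of this class, the median shift is +2.7 kcal/mol and eight of ten fall between +1.4 kcal/mol and +4.0 kcal/mol; this step is among those counted and lies inside that span. As to a further step of the class, the reaction energy at B3LYP-D3(BJ)/def2-SVP is estimated as the one at B3LYP/def2-SVP plus 2.7 kcal/mol, with a margin of 1.3 kcal/mol, that span's farthest reach from its median; what the margin covers is the shift's spread among the counted steps, not the error of either level. For this step the rule yields 10.2 kcal/mol plus 2.7 kcal/mol, that is 12.9 kcal/mol; the calculation at B3LYP-D3(BJ)/def2-SVP has 14.1 kcal/mol; the two values lie 1.2 kcal/mol apart, inside the margin. With the geometries unchanged, a better level, ωB97M-V/def2-TZVP, gives this step a reaction energy of +21.4 kcal/mol.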